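Let us start with what we can read off the board. In `C=C/[CH:8]=[N+:1](/C)[O-:6]`, the nitrone, C8 carries a vinyl group and one hydrogen, N1 carries a methyl group and the formal positive charge, and O6 bears the formal negative charge. C8 and N1 are joined by a double bond, N1 and O6 by a single bond. The other molecule, `C1[CH:2]=[CH:9]1`, is cyclopropene: C2 and C9 share the double bond, each carries one hydrogen, and a methylene group closes the three-membered ring. Neither C2 nor C9 carries any other group.

Now we draw the whole change, `C=C/[CH:8]=[N+:1](/C)[O-:6].C1[CH:2]=[CH:9]1>>C=C[C@H:8]1[N:1](C)[O:6][C@H:9]2C[C@@H:2]12`. Two bonds form: C8-C2 and O6-C9. C8-N1 drops to a single bond, and C2-C9 drops to a single bond as well. The vinyl group stays on C8 and the methyl group stays on N1. We end with a five-membered ring made of C8, N1, O6, C9 and C2, and it shares C2 and C9 with the three-membered ring.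

Where is the fork, then? Both paths make the same bonds, the reacting atoms form a ring of five atoms on each, and the two go by the names exo and endo. The exo path leads to `C=C[C@@H:8]1[C@@H:2]2C[C@@H:9]2[O:6][N:1]1C` and the endo path leads to `C=C[C@H:8]1[C@@H:2]2C[C@@H:9]2[O:6][N:1]1C`. We compare the two drawings and see that they differ in the configuration at C8, the carbon with the vinyl group.

What should we make of that from the structures alone? The forecaster reasoned that cyclopropene has no group that could offer the endo path any electronic help. The forecaster pictured the ring methylene pressing against the methyl and vinyl groups on the endo path, but was mistaken about the vinyl group, which is trans to the methyl in the nitrone and lies away from the methylene on that path. It reasoned, again mistakenly, that the exo path would keep that methylene away from both groups, when in fact that path puts the methylene cis to the vinyl group. The forecaster expected that the exo path would have the lower barrier.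

Now the barriers. What follows is electronic energy at ωB97M-V/def2-TZVP on geometries from B3LYP-D3(BJ)/def2-SVP in the gas phase wherever nothing else is named, with each barrier counted from the separated molecules. The blind forecast that the exo path would have the lower barrier does not hold: the barrier in electronic energy above the separated molecules at ωB97M-V/def2-TZVP//B3LYP-D3(BJ)/def2-SVP in the gas phase on the exo path, 9.6 kcal/mol, and that on the endo path, 9.3 kcal/mol, are about the same.

On the gap itself, the barrier in electronic energy above the separated molecules at ωB97M-V/def2-TZVP//B3LYP-D3(BJ)/def2-SVP in the gas phase of the endo path and that of the exo path lie 0.3 kcal/mol apart, which counts as about the same. The endo path and the exo path lie too close to name a winner.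

Next we go to the two transition states, and we need a convention for reading them: bond orders are Wiberg bond orders in the IAO basis and charges are IAO charges, at B3LYP-D3(BJ)/def2-SVP. Where along the path do they sit? The transition state is early in both paths.

Now the two new bonds on the exo path. At the exo transition state, O6-C9 and C8-C2 are about equally far along. We put the question to the endo path too. At the endo transition state, O6-C9 and C8-C2 are about equally far along.

Then we lay the two saddle points side by side, atom by atom, for C8, O6, C2 and C9. The two paths are about the same in the share of its change in bond order that C8-C2 has made, the share of its change in bond order that O6-C9 has made, the charge on C8, the charge on O6, the charge on C2 and the charge on C9, all at the transition state.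

We leave the transition states and go on to the two drawn products. Turning to these, the reaction energy in electronic energy between the separate, relaxed molecules of the two sides at ωB97M-V/def2-TZVP//B3LYP-D3(BJ)/def2-SVP in the gas phase on the endo path, -53.0 kcal/mol, is higher than that on the exo path, -54.6 kcal/mol.

One more comparison remains on the board, the pair of barriers from the geometry calculations themselves. The barrier in electronic energy above the separated molecules at B3LYP-D3(BJ)/def2-SVP in the gas phase on the exo path, 5.4 kcal/mol, and that on the endo path, 5.5 kcal/mol, are about the same.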